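`[Pd+:3]([c:1]1c2ccccc2sc1OC(=O)C(=O)NCc1ccc(cc1)F)(<-[P:6](C)(C)C)<-[OH:5][B-:4]1(OCCO1)[c:2]1ccc(cc1)F`

We begin with what stays the same on both sides of the step: Pd3 keeps C1, a ring carbon of a benzothiophene whose neighbouring carbon on the sulfur side carries an oxalyl amide arm ending in a para-fluorobenzyl group, B4 keeps its ethylene glycol ring, and O5 keeps both its partners, Pd3 and B4. We write the step on the board: `[Pd+:3]([c:1]1c2ccccc2sc1OC(=O)C(=O)NCc1ccc(cc1)F)(<-[P:6](C)(C)C)<-[OH:5][B-:4]1(OCCO1)[c:2]1ccc(cc1)F>>[Pd:3](<-[OH:5][B:4]1OCCO1)(<-[P:6](C)(C)C)([c:1]1c2c(cccc2)sc1OC(=O)C(NCc1ccc(F)cc1)=O)[c:2]1ccc(F)cc1`. The neural network potential OrbMol v2 produced both geometries and energies. On the left, Pd3 holds C1, P6 and the hydroxy oxygen O5, while B4 holds O5, both glycol oxygens and C2 of a para-fluorophenyl ring. On the right, Pd3 holds C1, C2, P6 and O5, and B4 holds O5 and both glycol oxygens alone. The step is a transmetalation from boron to palladium. The phosphine is trimethylphosphine, bound through P6. C2 leaves B4 for Pd3, and the whole fluorophenyl ring travels with it.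

The drawing leaves several matters open, and we put them as questions. How far has C2 travelled at the saddle? How do the bonds to O5 and P6 respond along the way? What happens to the shape at boron? Which atoms face each other round Pd3?

At the start C2 is bound to B4 and already reaches the fourth site on Pd3. In the first minimum Pd3-C2 is 2.35 Å, at the transition state 2.13 Å, in the second minimum 2.05 Å. C2-B4 is 1.65 Å in the first minimum and 2.08 Å in the transition state. Pd3-O5 is 2.12 Å in the first minimum and 2.15 Å at the transition state. Pd3-P6 comes to 2.30 Å at the saddle, against 2.22 Å in the first minimum and 2.37 Å in the second minimum. B4-O5 is 1.45 Å in the transition structure, against 1.51 Å in the first minimum and 1.39 Å in the second minimum. The sum of the three oxygen-boron-oxygen angles at B4 moves from 328° through 346° at the transition state to 360°. Around Pd3, C2 faces P6 and O5 faces C1 in the transition structure. The potential stands in for ωB97M-V with def2-TZVPD.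

And what does the passage cost? The scale is gas-phase electronic energy, from the first minimum, save where noted. The path runs over a saddle point 11.8 kcal/mol above the start in electronic energy. The path was followed from one starting conformer. The same saddle stands at 10.9 kcal/mol as the free energy of activation at 298 K (Grimme's treatment of low modes). The second minimum faces a barrier of 8.0 kcal/mol in electronic energy for the way back. Counted from the start, the final form is 3.8 kcal/mol higher in electronic energy. In free energy at 298 K the end lies at 3.0 kcal/mol against the start. No further arrangement of the groups round palladium was computed.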